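Student: What does this step do to its two molecules, bond by bond?

Tutor: In the step as drawn, `CC(=O)[C:7]#[N+:2][O-:8].COC[C:4]#[CH:6]>>COC[c:4]1[c:7](C(C)=O)[n:2][o:8][cH:6]1`, an acetyl group sits on C7 and a methoxymethyl group on C4, while C6 carries a single hydrogen. The step drawn here, read from left to right, is a 1,3-dipolar cycloaddition of a nitrile oxide to an alkyne.

The molecule `CC(=O)[C:7]#[N+:2][O-:8]` is the nitrile oxide: a chain of C7, N2 and O8, with a triple bond between C7 and N2, a formal positive charge on N2 and a formal negative charge on O8. Its partner `[CH:6]#[C:4]COC` is the alkyne, with a triple bond between C4 and C6 at the end of the chain. One molecule stands on the right, `COC[c:4]1[cH:6][o:8][n:2][c:7]1C(C)=O`, a five-membered ring of C4, C7, N2, O8 and C6 that carries no formal charge. Two bonds are new on this side: C7-C4 joins the carbon of the nitrile oxide to the inner alkyne carbon, and O8-C6 joins the oxygen of the nitrile oxide to the terminal alkyne carbon. The acetyl group and the methoxymethyl group therefore stand on neighbouring ring atoms. The two triple bonds of the left side are gone on the right.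

In this class two molecules become one; each reaction energy is the difference between the separate, relaxed molecules of the two sides: what the product side has, less what the reactant side has; geometries, harmonic frequencies and energies are all computed at B3LYP-D3(BJ)/def2-SVP in the gas phase; 298.15 K, every species an ideal gas at 1 atm. A correction of +18.4 kcal/mol leads from this step's reaction energy of -86.3 kcal/mol in electronic energy to -67.9 kcal/mol in free energy. Two molecules end as one, so free motion has turned into vibration: the entropy term alone comes to +15.1 kcal/mol; zero-point energy and thermal enthalpy make up the other +3.3 kcal/mol of the correction. Whatever the class, over 22,021 computed steps in which two molecules become one, the largest with 28 non-hydrogen atoms, +18.1 kcal/mol is the median correction, and from +16.1 kcal/mol to +19.7 kcal/mol lie four in five; for a step whose class is not counted, that gives: electronic reaction energy plus 18.1 kcal/mol, margin 2.0 kcal/mol. That margin comes from the classes counted, most of them cycloadditions, and does not hold for every class: many steps that join two molecules add only about 15 kcal/mol. Counting this class alone, 231 steps give a median correction of +18.6 kcal/mol, four in five between +17.1 kcal/mol and +20.4 kcal/mol; this step's own correction lies inside that range. Knowing the class sharpens the estimate: add 18.6 kcal/mol to the electronic reaction energy of a further step to reach the one in free energy, margin 1.8 kcal/mol, that range's farthest reach from its median; what the margin covers is the correction's spread, not the error of a reaction energy. Here the rule by the count of molecules yields -68.2 kcal/mol and the calculation -67.9 kcal/mol: a gap of 0.3 kcal/mol, inside that rule's margin of 2.0 kcal/mol. With the class known, -86.3 kcal/mol plus 18.6 kcal/mol comes to -67.7 kcal/mol, which leaves 0.2 kcal/mol to the computed -67.9 kcal/mol, inside the class's margin of 1.8 kcal/mol; of the two the class's rule lands nearer.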